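`C[C:6](C)=[CH2:2].C=[C:7]1N(C)[C:5]1=O`

Two methyl groups sit on C6 and two hydrogens on C2 in the step `C[C:6](C)=[CH2:2].C=[C:7]1N(C)[C:5]1=O>>C=[C:7]1N(C)[C:5](=O)[CH2:2][C:6]1(C)C`, while C5 and C7 are bonded to each other in a three-membered ring that also holds a nitrogen bearing a methyl group. The steps of its class are taken from two public data sets and computed anew: those in which the same pattern of bonds between the same elements forms, breaks and changes in order.

One molecule is an alkene: its double bond joins C2, a methylene end, to C6, which carries no hydrogen. The other is a small cyclic amide. C5 is its carbonyl carbon, bonded to the oxygen, the ring nitrogen and C7. C7 is bonded to C5 and the ring nitrogen, and a double bond joins it to a methylene group outside the ring. No atom on either side of the arrow carries a formal charge.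

C6-C7 forms, joining the substituted end of the alkene to the ring carbon that bears the outer methylene group. C2-C5 forms, joining the methylene end of the alkene to the carbonyl carbon. C5-C7 breaks, opening the three-membered ring at its carbon-carbon bond. C6-C2 drops to a single bond. At the saddle point, C2, C5, C6 and C7 form a ring of four atoms.

New in the product is a five-membered ring, in which the nitrogen now stands between C5 and C7. C5 keeps its oxygen and now bears C2, a ring methylene group. C6 now bears C2, C7 and its two methyl groups, and C7 keeps its outer methylene group.

Both barriers are electronic energies in the gas phase, counted from the separated molecules, on geometries from B3LYP-D3(BJ)/def2-SVP. At M06-2X/def2-TZVP this step's barrier is 37.3 kcal/mol, at ωB97M-V/def2-TZVP 36.4 kcal/mol: a move by -0.9 kcal/mol. Among the 189 steps of its class computed alike the median move is +0.1 kcal/mol; between -1.0 kcal/mol and +1.5 kcal/mol lie eight of ten: this step lies inside that span. A small median move, +0.1 kcal/mol: what counts on a next step of this class computed alike is the allowance, 1.4 kcal/mol around the barrier at M06-2X/def2-TZVP with the median added: it held in eight of ten or more of these steps. For this step too the sum came within the allowance: 37.4 kcal/mol, 1.0 kcal/mol from its barrier at ωB97M-V/def2-TZVP; taken as it is, the barrier at M06-2X/def2-TZVP misses that at ωB97M-V/def2-TZVP by 0.9 kcal/mol; this step is one of the 189 steps counted.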